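Question: which bonds change in the step drawn below, and what margin does its barrier leave for a further step of the same class?

In the pyridine `CC(=O)OCc1cccc[n:9]1`, the ring nitrogen N9 carries no substituent. One of its two ring neighbours bears the acetoxymethyl group, a methylene joined through oxygen to an acetyl group, and the other ring neighbour bears hydrogen. In the peracid `C[C:5](=[O:4])[O:6][OH:8]`, C5 carries a methyl group and the doubly bonded O4. C5 also has a single bond to O6, O6 is joined to O8, and O8 bears H8. Both reactants are neutral and show no formal charges as drawn.

The whole step is `CC(=O)OCc1cccc[n:9]1.C[C:5](=[O:4])[O:6][OH:8]>>CC(=O)OCc1cccc[n+:9]1[O-:8].C[C:5]([OH:4])=[O:6]`.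

As drawn, from left to right, this step is an oxidation of a pyridine at nitrogen to its N-oxide by a peracid.

Six atoms take part: N9, O8, H8, O4, O6 and C5. Two bonds form and two break. N9-O8 forms and O8-O6 breaks: O8, bound to O6 and H8 in the peracid, is bound to N9 alone in the new product. O8-H8 breaks and H8-O4 forms, within the same peracid molecule. O6-C5 rises to a double bond, and C5-O4 drops to a single bond. What is new in the products is this: N9 bears a formal positive charge and O8 a formal negative charge, and in the acid O4 carries H8 while O6 is the carbonyl oxygen.

The class here is one where two molecules meet at the saddle point; the barriers stand above the separated molecules, and B3LYP-D3(BJ)/def2-SVP supplied energies, geometries and harmonic frequencies, for ideal gases at 298.15 K, 1 atm each. Zero-point energy, thermal enthalpy and entropy all change on the way up; the first two changes, and minus the temperature times the third, make the electronic barrier a free energy of activation. This step's barrier is 7.4 kcal/mol in electronic energy and 20.5 kcal/mol in free energy: a correction of +13.1 kcal/mol. +13.2 kcal/mol is the entropy term by itself: where two molecules moved and turned freely, one unit does so at the saddle point, and the rest has become vibration. The class is counted over 58 steps: their median correction is +10.2 kcal/mol, and four in five of them fall between +9.7 kcal/mol and +12.4 kcal/mol; the step told here lies over that range. The electronic barrier of a further step, raised by 10.2 kcal/mol, estimates the barrier in free energy; the margin, 2.2 kcal/mol, was enough for at least four in five counted steps. This step's own sum, 17.6 kcal/mol, misses the computed 20.5 kcal/mol by 2.9 kcal/mol: outside the margin. On the same geometries the more reliable ωB97M-V/def2-TZVP gives this step an electronic barrier of 19.5 kcal/mol.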